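In `O=[C:2]=[CH:6]Br.C1C[CH:5]=[CH:7]O1>>O=[C:2]1[C@H:6](Br)[C@H:5]2CCO[C@@H:7]12`, the bonds to be made are C6-C5 and C2-C7, and the drawing has no bond to be broken outright. The step drawn here, read from left to right, is a [2+2] cycloaddition of a ketene with an alkene to a cyclobutanone. The ketene `O=[C:2]=[CH:6]Br` has its central carbon C2 doubly bonded to the oxygen and to C6, and C6 carries the bromine and one hydrogen. The alkene `[CH:5]1=[CH:7]OCC1` is a ring of five atoms with its double bond between C5 and C7; C7 carries the ring oxygen and C5 a ring methylene. C6-C2 drops to a single bond, and C7-C5 drops to a single bond. The product `O=[C:2]1[C@H:6](Br)[C@H:5]2CCO[C@@H:7]12` has a four-membered ring of C2, C6, C5 and C7, with C2 as its carbonyl carbon, and that ring shares C7-C5 with the five-membered ring. C6, C5 and C7 are drawn as stereocentres, each with one hydrogen. Every barrier here is an electronic energy at B3LYP-D3(BJ)/def2-SVP; nothing was optimised in a solvent model: the gas-phase geometries are kept, and the energy in such a model is computed on them as they are; each barrier stands above the separated molecules. For this step a barrier of 18.2 kcal/mol in the gas phase stands beside one of 13.0 kcal/mol in a conductor-like polarizable continuum model of acetonitrile, and the shift is -5.2 kcal/mol. Taking the 72 counted steps of the class together, a median shift of -3.5 kcal/mol is found, and a span of -5.8 kcal/mol to -1.8 kcal/mol for eight of ten; this step, itself counted, lies within that span. Should a further step of the class come up, the estimate of the barrier in the conductor-like model of acetonitrile is the value in the gas phase less 3.5 kcal/mol, the margin being 2.3 kcal/mol, the span's greatest distance from the median; no error of a continuum model is in that margin, only the spread of the shift; at 2.3 kcal/mol the margin is over half of the median's 3.5 kcal/mol: the rule says which way the barrier shifts rather than how far. Worked through for this step, 18.2 kcal/mol less 3.5 kcal/mol equals 14.7 kcal/mol; the barrier computed in the conductor-like model of acetonitrile is 13.0 kcal/mol, a distance of 1.7 kcal/mol, inside the margin; with nothing taken off the gap would be 5.2 kcal/mol.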